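I start with what is drawn. The amino member is `N[c:5]1[nH][nH:6][c:1](=[O:7])[cH:2]1`, the hydroxy member is `O[c:5]1[nH][nH:6][c:1](=[O:7])[cH:2]1`. Both are five-membered rings with two ring nitrogens side by side. C1 carries the carbonyl oxygen O7. C2 is the ring carbon between C1 and C5. The group that varies sits directly on C5. That is an atom that takes on a new bond.

What must happen? I write it out for the amino member: `N[c:5]1[nH][nH:6][c:1](=[O:7])[cH:2]1>>N[C:5]1([CH:2]=[C:1]=[O:7])N[NH:6]1`. The bond N6-C1 breaks. The bond N6-C5 forms. N6, C5 and the other ring nitrogen then make a three-membered ring. C2, C1 and O7 hang off C5 as a side chain. The reacting atoms close a ring of four atoms at the saddle point. The hydroxy member does the same, atom for atom.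

Now the one change. The forecaster reasoned that C5 would turn electron-deficient as N6 swings over and C1 leaves. It reasoned that the amino group should be the stronger donor and should steady that centre better than the hydroxy group. The forecaster thought that the better donor would also pay more for its lost conjugation. It expected this cost to offset the gain only in part.

I need energies, and I fix the convention once: energies are given in electronic energy at ωB97M-V/def2-TZVP//B3LYP-D3(BJ)/def2-SVP in the gas phase, unless something else is named, and a barrier is counted from the minimum at the reactant end of the path. On the two climbs: the blind forecast that the amino member would have the lower barrier does not hold: the barrier in electronic energy above the minimum at the reactant end of the path at ωB97M-V/def2-TZVP//B3LYP-D3(BJ)/def2-SVP in the gas phase for the amino member, 79.2 kcal/mol, and that for the hydroxy member, 80.2 kcal/mol, are about the same. Stated as a gap, the barrier in electronic energy above the minimum at the reactant end of the path at ωB97M-V/def2-TZVP//B3LYP-D3(BJ)/def2-SVP in the gas phase of the hydroxy member and that of the amino member lie 0.9 kcal/mol apart, which counts as about the same.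

Next I look at each saddle point. One more convention: charges are IAO charges and bond orders are Wiberg bond orders in the IAO basis, at B3LYP-D3(BJ)/def2-SVP. The varied group stands on C5. I ask about the charge there, and the calculation gives this comparison: the charge on C5 at the transition state of the hydroxy member, 0.45 e, is more positive than that at the transition state of the amino member, 0.36 e. The attacking nitrogen comes next. The calculation puts a charge of -0.56 e on N6 at the transition state of the amino member. For the other ring it puts a charge of -0.54 e on N6 at the transition state of the hydroxy member.

Now the bonds. In the amino ring, N6-C1 is further along than N6-C5 at the transition state of the amino member. In the hydroxy ring, at the transition state of the hydroxy member, N6-C5 is less advanced than N6-C1. For the breaking bond side by side, N6-C1 at the transition state of the amino member, 2.50 Å, is longer than that bond at the transition state of the hydroxy member, 2.45 Å. For the rest, the two members are about the same in the N6-C5 distance and the charge on C1, all at the transition state. On position along the path, the transition state is late in both members.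

Where does the step end? The calculation finds that the reaction energy in electronic energy between the minima at the two ends of the path at ωB97M-V/def2-TZVP//B3LYP-D3(BJ)/def2-SVP in the gas phase for the amino member, 51.3 kcal/mol, is higher than that for the hydroxy member, 47.9 kcal/mol.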